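`[CH2:6]=[N+:7]=[N-:8].CN(C)C(=O)C[C:2]#[CH:4]>>CN(C)C(=O)C[C:2]1=[CH:4][CH2:6][N:7]=[N:8]1`

`CC[CH:6]=[N+:7]=[N-:8].CN(C)C(=O)C[C:2]#[CH:4]>>CC[C@H:6]1[N:7]=[N:8][C:2](CC(=O)N(C)C)=[CH:4]1`

The two reactions shown share their class: either one, taken from left to right as drawn, is a 1,3-dipolar cycloaddition of a diazo compound to an alkyne.

The single change between the two structures is on C6: the hydrogen member has two hydrogens on this carbon, and the ethyl member has one hydrogen and an ethyl group. On the left of each reaction I see two molecules. One is the diazo compound, the chain C6, N7, N8 with a positive charge on N7 and a negative charge on N8. The other is the same alkyne in both members: C2 and C4 are joined by a triple bond, C4 bears a hydrogen, and C2 bears a methylene carrying a dimethylamide group. On the right of each stands one neutral molecule, a five-membered ring of C2, C4, C6, N7 and N8. Two bonds form, C6-C4 and N8-C2, and those close the ring. C6-N7 drops to a single bond, and C4-C2 is triple on the left and double on the right. No bond breaks. The ethyl group sits directly on C6, an atom whose bonds change, on both sides: on the diazo carbon on the left, and on the ring carbon between N7 and C4 on the right.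

In the solvent model no structure is relaxed again: reactants and products stand as optimised in the gas phase; two reaction energies within 1.0 kcal/mol of each other are too close to call; otherwise the more negative one is named as the lower; the level B3LYP-D3(BJ)/def2-SVP and electronic energy are common to the four reaction energies; both reaction energies are defined alike: the difference between the separate, relaxed molecules of the two sides, with the left-hand side subtracted.

Taken in the gas phase, the reaction energy is -57.5 kcal/mol in the hydrogen member's case and -59.1 kcal/mol in the ethyl member's, so that the ethyl member lies 1.6 kcal/mol lower.

In a conductor-like polarizable continuum model of toluene, -57.5 kcal/mol is computed as the reaction energy of the hydrogen member, -58.8 kcal/mol as that of the ethyl member: the ethyl member is lower in reaction energy by 1.3 kcal/mol.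

The difference, the ethyl member's reaction energy less the hydrogen member's, is what a formal exchange would cost or give: the ethyl member's reaction forwards together with the hydrogen member's backwards.

The step from the gas phase to the conductor-like model of toluene changes the reaction energy of the hydrogen member by 0.0 kcal/mol and that of the ethyl member by +0.3 kcal/mol: the difference goes from -1.6 kcal/mol to -1.3 kcal/mol, a change of 0.3 kcal/mol.

The count for this class covers 329 pairs built from 315 reactions: the median sizes are 0.5 kcal/mol for the shift of a reaction energy and 0.3 kcal/mol for the change of a difference; in eight pairs out of ten the change stays at 0.8 kcal/mol or less; 261 pairs can be ranked in the gas phase, and in the conductor-like model of toluene the ranking is unchanged in 241, reversed in none and lost, as too close, in 20; that count includes this pair.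

Given a further pair from this class, the difference in the gas phase serves as the estimate in the conductor-like model of toluene, to within 0.8 kcal/mol eight times out of ten; the ranking is kept in 241 of 261 ranked pairs; one reaction energy alone shifts by 0.5 kcal/mol in the median, more than the 0.3 kcal/mol of a difference but short of double; agreement between the two settings is counted; the accuracy of the continuum model is a separate matter.

This pair's own difference changes by 0.3 kcal/mol between the two settings, within the rule's 0.8 kcal/mol; the ethyl member stays the lower member, in the gas phase and in the conductor-like model of toluene.

How often such an estimate holds was counted on some computed cases of the class; for further cases it may hold less often.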